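`C/[N:7]=[N+:6](\C)[N-:5]C(=O)C(F)(F)F.C[CH:4]=[CH2:9]>>C[N:7]1[N:6](C)[N:5](C(=O)C(F)(F)F)[C@@H:4](C)[CH2:9]1`

`C/[N:7]=[N+:6](\C)[N-:5]C(=O)C(F)(F)F.C1CC1[CH:4]=[CH2:9]>>C[N:7]1[N:6](C)[N:5](C(=O)C(F)(F)F)[C@@H:4](C2CC2)[CH2:9]1`

The two reactions drawn here belong to one class: read from left to right, each is a 1,3-dipolar cycloaddition of an azimine to an alkene.

What stays the same in the methyl member and the cyclopropyl member is the azimine, a chain of three nitrogen atoms: N7, N6 and N5. N7 carries a methyl group and is joined by a double bond to N6, which carries a second methyl group and the formal positive charge. N5 carries the formal negative charge and a trifluoroacetyl group, bonded through its carbonyl carbon. The alkene keeps its frame as well: in each member a terminal methylene carbon, C9, is double-bonded to C4, which bears one hydrogen and one further group.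

Two bonds form in each reaction: N7-C9 joins the end nitrogen bearing methyl to the methylene carbon, and N5-C4 joins the acylated nitrogen to the substituted alkene carbon. N7-N6 drops to a single bond, and C9-C4 drops to a single bond; no bond breaks in the drawing.

The one group that is changed is the group on C4: a methyl group in the methyl member, where the alkene is propene, and a cyclopropyl group in the cyclopropyl member, where the alkene is vinylcyclopropane. It sits directly on C4, an atom that gains a bond. Each product is a saturated five-membered ring of three nitrogen atoms and two carbon atoms. The ring runs N7, N6, N5, C4, C9 and back to N7, and C4 is a stereocentre as drawn. The cyclopropyl group stays intact in its product, and the formal charges of the azimine are absent from both products.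

Both kinds of energy rest on the geometries computed at B3LYP-D3(BJ)/def2-SVP, and the harmonic frequencies are computed there too; the numbers compared are barriers at B3LYP-D3(BJ)/def2-SVP in the gas phase; two barriers that lie 1.0 kcal/mol or less apart count as too close to call; the zero of both barriers is the separated molecules; the zero-point-corrected energy is the electronic energy plus the zero-point energy of the harmonic vibrations. The members are compared by their exo transition states, and the endo ones are left out.

The methyl member's barrier stands at 4.5 kcal/mol and the cyclopropyl member's at 2.4 kcal/mol in electronic energy: the two lie 2.1 kcal/mol apart, and the cyclopropyl member has the lower barrier.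

The methyl member comes to a barrier of 6.4 kcal/mol in the zero-point-corrected energy, the cyclopropyl member to one of 4.1 kcal/mol: the cyclopropyl member has the lower barrier, by 2.3 kcal/mol.

With the change of the kind of energy the methyl member's barrier moves by +1.9 kcal/mol and the cyclopropyl member's by +1.7 kcal/mol; the gap between the two, counted as the cyclopropyl member's barrier less the methyl member's, changes from -2.1 kcal/mol to -2.3 kcal/mol, by 0.2 kcal/mol.

Over 189 counted pairs, made of 162 reactions of this class, a gap moves by 0.2 kcal/mol in the median where a barrier moves by 1.7 kcal/mol (sizes alone), and by 0.4 kcal/mol or less in eight pairs of ten; 117 of the pairs have a gap that is called in electronic energy: in the zero-point-corrected energy the order is kept in 112 of these, turned round in none and too close to call in 5; the count takes in this pair too.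

When a further pair of the class is taken up, the gap in the zero-point-corrected energy is estimated as the gap in electronic energy, plus or minus 0.4 kcal/mol in eight cases of ten; against a gap's 0.2 kcal/mol, a barrier's own median move is 1.7 kcal/mol: twice as much or more; how true the harmonic treatment is lies outside these numbers.

With 0.2 kcal/mol, the move of this pair's gap lies within the allowance of 0.4 kcal/mol; the pair's order holds: the cyclopropyl member has the lower barrier in electronic energy and in the zero-point-corrected energy.

How often such an estimate holds was counted on some computed cases of the class; for further cases it may hold less often.

The electronic barriers are better taken from ωB97M-V/def2-TZVP, which on the same geometries gives 12.6 kcal/mol for the methyl member and 11.3 kcal/mol for the cyclopropyl member.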